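Which bonds have to be made and broken, by their atom labels, in `CCC(=O)c1cccc(-[c:8]2[n:1][s:7][c:6](=O)[o:5]2)c1>>CCC(=O)c1cccc([C:8]#[N+:1][S-:7])c1.O=[C:6]=[O:5]`? As drawn, from left to right, this step is a loss of carbon dioxide from a 1,3,4-oxathiazol-2-one to a nitrile sulfide.

Start with the left side, and you have a single molecule, `CCC(=O)c1cccc(-[c:8]2[n:1][s:7][c:6](=O)[o:5]2)c1`. Its five-membered ring runs from C8 to N1, on to S7, C6 and O5, and back to C8. What does C6 carry? Besides its ring neighbours S7 and O5, it bears an exocyclic carbonyl oxygen. What does C8 carry? It bears a benzene ring, and in the meta position of that benzene ring stands a propanoyl group, a ketone carbonyl with an ethyl group on it.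

Now read the changes. C8-O5 breaks, and S7-C6 breaks. What is new on the right? You find no pair of atoms joined there that stood apart on the left, but you do find altered bonds between atoms that were already neighbours. The right side holds two molecules. One is `O=[C:6]=[O:5]`, carbon dioxide, built from C6, O5 and the carbonyl oxygen; C6-O5 rises to a double bond, and C6 now has these two oxygens as its only neighbours. The other is `CCC(=O)c1cccc([C:8]#[N+:1][S-:7])c1`, where C8-N1 is drawn as a triple bond. In that molecule, C8 has N1 and the benzene ring as its two neighbours. N1 bears a formal positive charge. S7 stands at the end of the chain, bonded to N1 alone, with a formal negative charge.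

By reaction energy is meant the difference between the separate, relaxed molecules of the two sides; the energies are electronic, in the gas phase; only the level of the energy changes: the geometries are those of B3LYP-D3(BJ)/def2-SVP. This step's reaction energy reads 17.7 kcal/mol at M06-2X/def2-TZVP and 22.5 kcal/mol at ωB97M-V/def2-TZVP; the shift is +4.8 kcal/mol. Over 261 counted steps of this class, shifts run from +4.4 kcal/mol to +5.0 kcal/mol in eight cases of ten, with a median of +4.7 kcal/mol; among those counted, this step lies inside that span. With a further step of this class in hand, add 4.7 kcal/mol to its reaction energy at M06-2X/def2-TZVP to estimate the one at ωB97M-V/def2-TZVP, allowing 0.3 kcal/mol (how far the span above reaches from its median); it is the shift's spread that the margin measures: how near either level comes to the true value is another matter. Applied to this step, the rule turns 17.7 kcal/mol into 22.4 kcal/mol (plus 4.7 kcal/mol); at ωB97M-V/def2-TZVP the calculation gives 22.5 kcal/mol; the difference, 0.1 kcal/mol, is inside the margin.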